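The forecaster's first thought was that this would be a four-centre exchange of bonds, and it expected such an exchange to be costly. The reactants are `[H]/N=[CH:9]\[NH:7]NC` and `C=[CH2:8]`; the products are `[H]/N=[CH:9]\[CH:8]=C` and `CN[NH2:7]`.

Which bonds change? Reading the drawn structures, C9-C8 forms and N7-H8 forms. H8-C8 breaks and N7-C9 breaks. The four reacting atoms make a ring of four atoms at the transition state.

What did the forecaster make of the barrier? The forecaster reasoned that the orbital overlap in such a ring would be poorly matched. It thought the hydrogen would find no good geometry between carbon and nitrogen. The forecaster judged ethylene to be an unactivated partner, and it reasoned that its vinylic bond to hydrogen would be strong. The groups were expected to give some help. The forecaster pictured C9 as somewhat electrophilic through its imine nitrogen, and it thought that N7 would accept the hydrogen willingly. A costly climb was therefore what the forecaster expected.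

What did it think of the look of the transition state? The forecaster reasoned that the bonds broken would be roughly balanced by the bonds made, so that the energy change should be small. The forecaster concluded that the transition state should be central. It expected both heavy-atom bonds to stand about in the middle of their change. The forming carbon-carbon contact and the breaking carbon-nitrogen bond were both expected to be clearly stretched beyond ordinary bond lengths.

Bond orders (Wiberg, IAO basis) and IAO charges are ours, at B3LYP-D3(BJ)/def2-SVP on the geometries of the RGD1 data set. The saddle point and the energies are that set's own: electronic energies at B3LYP-D3/TZVP in the gas phase, each side as the set optimised it, each molecule on its own. The set assigned the saddle point to this reaction with a trained classifier, and it reports no path followed from it at a DFT level.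

How long is the new carbon-carbon contact? The optimised saddle point has C9-C8 measuring 2.22 Å at the transition state. On this distance: the forecast of 2.15 Å for C9-C8 is 0.07 Å shorter than the calculated value and counts as a hit.

And the carbon-nitrogen bond that is given up? The same structure shows N7-C9 measuring 1.55 Å. The forecast of 1.98 Å for N7-C9 is 0.43 Å longer than the calculated value.

Where is the hydrogen? The geometry places it with N7-H8 measuring 1.10 Å and H8-C8 measuring 1.74 Å.

What do the bond orders say about the two heavy-atom bonds? Here C9-C8 has made 32% of its change in bond order, and N7-C9 has made 29% of its change in bond order. By this measure both bonds fall short of the middle, where the forecaster had expected them to stand. C9-C8 and N7-C9 are about equally far along at the transition state.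

What do they say about the two bonds to hydrogen? In the calculation N7-H8 has made 70% of its change in bond order at the transition state, and H8-C8 has made 80% of its change in bond order. Set against the carbon-carbon bond, at the transition state, C9-C8 is less advanced than N7-H8. Set against the carbon-nitrogen bond, H8-C8 is further along than N7-C9 at the transition state.

How do the four bonds average out? On average the four forming and breaking bonds stand at 53% of their change in bond order at the transition state. As to where the transition state stands, the blind forecast that the transition state would be central holds: this is a central transition state.

What is the energy balance between the two sides? The products come out with a reaction energy of 3.9 kcal/mol. For the way back the calculation finds a 77.1 kcal/mol reverse barrier above the separate products.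

How high is the climb in the forward direction? The saddle point stands at a barrier of 81.0 kcal/mol above the separate reactants. Concerning that height, the blind forecast of 58.0 kcal/mol for the barrier lies 23.0 kcal/mol under the calculated value.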